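Two bonds have to be made in `C=C/[CH:6]=[N+:4](/C)[O-:5].COC[N:7]=[CH2:1]>>C=C[C@H:6]1[N:4](C)[O:5][CH2:1][N:7]1COC`: C6-N7 forms and O5-C1 forms. What has to give way? C6-N4 drops to a single bond, and N7-C1 drops to a single bond. C6 carries the vinyl group, N4 keeps its methyl group, and N7 carries the methoxymethyl group. In the product, C6, N4, O5, C1 and N7 stand in one ring.

As drawn, from left to right, this step is a 1,3-dipolar cycloaddition of a nitrone to an imine.

The transition state is exo, and its reacting atoms form a ring of five atoms. How high is the barrier of this step? Which kind of energy do you quote, and from which point do you count?

Let us fix a convention: barriers are counted from the separated molecules; unless something else is named they are given in electronic energy, in the gas phase, at ωB97M-V/def2-TZVP//B3LYP-D3(BJ)/def2-SVP. On that footing, the step faces a 15.1 kcal/mol barrier in electronic energy above the separated molecules at ωB97M-V/def2-TZVP//B3LYP-D3(BJ)/def2-SVP in the gas phase.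

What happens when you leave the bare electronic energy? Zero-point energy is the vibrational energy that a molecule keeps even at absolute zero. With that term, the step faces a 16.6 kcal/mol barrier in electronic energy with zero-point energy above the separated molecules at ωB97M-V/def2-TZVP//B3LYP-D3(BJ)/def2-SVP in the gas phase. Enthalpy is next, and there you read a 15.9 kcal/mol barrier in enthalpy above the separated molecules at ωB97M-V/def2-TZVP//B3LYP-D3(BJ)/def2-SVP in the gas phase. And free energy? Here the step faces a 29.9 kcal/mol barrier in free energy (harmonic, 1 atm) above the separated molecules at ωB97M-V/def2-TZVP//B3LYP-D3(BJ)/def2-SVP in the gas phase. Change the treatment of the low modes and the calculation shows a 30.3 kcal/mol barrier in free energy (low modes after Grimme, 1 atm) above the separated molecules at ωB97M-V/def2-TZVP//B3LYP-D3(BJ)/def2-SVP in the gas phase. Change the standard state too, and you arrive at a 28.4 kcal/mol barrier in free energy (low modes after Grimme, 1 M) above the separated molecules at ωB97M-V/def2-TZVP//B3LYP-D3(BJ)/def2-SVP in the gas phase.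

Now move the zero. So far you have counted from the separated molecules; what about the complex that the two partners form? From there the step faces a 22.7 kcal/mol barrier in electronic energy above the complex of the two partners at ωB97M-V/def2-TZVP//B3LYP-D3(BJ)/def2-SVP in the gas phase. In free energy, with the same low modes and standard state, the step faces a 24.9 kcal/mol barrier in free energy (low modes after Grimme, 1 M) above the complex of the two partners at ωB97M-V/def2-TZVP//B3LYP-D3(BJ)/def2-SVP in the gas phase. How far apart do the two zeros lie at the geometry level? Counted from the complex of the two partners the barrier in electronic energy at B3LYP-D3(BJ)/def2-SVP in the gas phase is 9.6 kcal/mol higher than counted from the separated molecules. Keep basis-set superposition in mind: with a double-zeta basis, partners that sit close use each other's basis functions, so the complex and the saddle point both come out a few kcal/mol too low relative to the separated molecules.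

Where does the step lead? The step has a reaction energy of -14.0 kcal/mol in electronic energy between the minima at the two ends of the path at ωB97M-V/def2-TZVP//B3LYP-D3(BJ)/def2-SVP in the gas phase. The geometry level gives a reaction energy of -6.7 kcal/mol in electronic energy between the minima at the two ends of the path at B3LYP-D3(BJ)/def2-SVP in the gas phase.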